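Where, on the way from two open partners to a closed ring, does the transition state of this step lie? Start with the reaction as drawn: `Cl[C:8]#[N+:4][N-:2]c1ccccc1.C[C:6](CC(F)(F)F)=[O:3]>>C[C@:6]1(CC(F)(F)F)[N:2](c2ccccc2)[N:4]=[C:8](Cl)[O:3]1`. As drawn, from left to right, this step is a 1,3-dipolar cycloaddition of a nitrile imine to a carbonyl group. Partner A is `Cl[C:8]#[N+:4][N-:2]c1ccccc1`, which bears N2, N4 and C8, and partner B is `C[C:6](=[O:3])CC(F)(F)F`, which bears O3 and C6.

Now read the structures with me. In partner A, C8 carries the chlorine and is triple-bonded to N4; N4 is joined to N2, and N2 carries the phenyl group. The drawing puts a formal plus charge on N4 and a formal minus charge on N2. In partner B, C6 is the carbonyl carbon, double-bonded to O3, and it bears a methyl group and a methylene group that leads to the trifluoromethyl group. What has to happen? Two bonds form, C8-O3 and N2-C6, and the product is a five-membered ring. O3-C6 drops to a single bond, and C8-N4 ends as a double bond.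

Go to the transition state, and you find lengths of 2.05 Å for C8-O3 and 2.26 Å for N2-C6 at the transition state. Set beside these, the finished ring has C8-O3 at 1.35 Å at the product end of the path and N2-C6 at 1.48 Å. By bond order is meant the Wiberg bond order in the IAO basis, by charge the IAO charge, at B3LYP-D3(BJ)/def2-SVP.

Which new bond has come further? The bond order of C8-O3 at the transition state, 0.25, and that of N2-C6, 0.25, are about the same. Counted as progress, C8-O3 stands at 24% of its change in bond order at the transition state, and N2-C6 stands at 25% of its change in bond order. N2-C6 and C8-O3 are about equally far along at the transition state, with a synchronicity of 0.97 at the transition state. And the bonds already present? There you see a bond order of 2.04 for C8-N4 at the transition state, a bond order of 1.58 for O3-C6 and a bond order of 1.32 for N4-N2.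

So where are you on the path? The two forming bonds have made 25% of their change in bond order on average, and this is an early transition state. The path runs in one stage.

Which partner gives electrons? Partner A has given up 0.10 e of charge at the transition state, and partner B has taken up 0.10 e of charge at the transition state.

Now for the energies. The level is M06-2X/def2-TZVP//B3LYP-D3(BJ)/def2-SVP in the gas phase, the energies are given in free energy (harmonic, 1 atm) and a barrier is counted from the separated molecules, unless something else is named. What does it cost to bend each partner into shape? The electronic distortion energy of partner A at B3LYP-D3(BJ)/def2-SVP in the gas phase, 13.7 kcal/mol, is larger than that of partner B, 6.7 kcal/mol. Against that cost stands an electronic interaction energy of -20.1 kcal/mol between the two distorted partners at the transition state at B3LYP-D3(BJ)/def2-SVP in the gas phase.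

How high is the barrier, then? The calculation gives a 21.4 kcal/mol barrier above the separated molecules, in free energy (harmonic, 1 atm) at M06-2X/def2-TZVP//B3LYP-D3(BJ)/def2-SVP in the gas phase. And where does the step end? It ends with a reaction energy of -36.0 kcal/mol between the separate, relaxed molecules of the two sides, in free energy (harmonic, 1 atm) at M06-2X/def2-TZVP//B3LYP-D3(BJ)/def2-SVP in the gas phase.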